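`C[Se@:6](=[O:8])[C:2](C)(C)[CH2:9]c1cccnc1`

I start at selenium. Se6 carries a methyl group, the oxygen O8 and the carbon C2. C2 carries two methyl groups and C9. C9 is a methylene carbon with a pyridine ring on it, and H9 is one of its two hydrogens. So O8 and H9 belong to the same molecule, and C2 links their two ends through Se6 and C9.

Now I write the step out: `C[Se@:6](=[O:8])[C:2](C)(C)[CH2:9]c1cccnc1>>C[Se:6][OH:8].C[C:2](C)=[CH:9]c1cccnc1`

I read the changes off the two sides. H9-O8 forms. H9-C9 breaks. C2-Se6 breaks. C9-C2 rises to a double bond. Se6-O8 drops to a single bond. That makes one bond formed and two broken, and one molecule becomes two. The selenium fragment is `C[Se:6][OH:8]`, with the former H9 now on O8. The carbon fragment is `C[C:2](C)=[CH:9]c1cccnc1`, where C2 keeps its two methyl groups and C9 keeps the pyridine ring and one hydrogen.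

As drawn, from left to right, this step is a selenoxide syn elimination.

Next I fix the geometries. The saddle point and the minima on both sides were optimised at B3LYP-D3(BJ)/def2-SVP. Every other level here is a single point on those structures. I have three questions. How high is the saddle point above the reactant? What does each other level give for it? How far does each of those numbers stand from the one at the geometry's own level?

I need the convention now: energies are given in electronic energy at B3LYP-D3(BJ)/def2-SVP in the gas phase and a barrier is counted from the reactant at its lowest located minimum, unless something else is named.

I begin at home, where the calculation has a barrier that comes to 16.8 kcal/mol in electronic energy above the reactant at its lowest located minimum at B3LYP-D3(BJ)/def2-SVP in the gas phase. I change the basis set next, and that single point brings a barrier that comes to 19.4 kcal/mol in electronic energy above the reactant at its lowest located minimum at B3LYP-D3(BJ)/6-31G(d)//B3LYP-D3(BJ)/def2-SVP in the gas phase. Then I move on to the other two functionals. The first of them yields a barrier that comes to 26.0 kcal/mol in electronic energy above the reactant at its lowest located minimum at ωB97M-V/def2-TZVP//B3LYP-D3(BJ)/def2-SVP in the gas phase. The second yields a barrier that comes to 25.9 kcal/mol in electronic energy above the reactant at its lowest located minimum at ωB97X-D/def2-TZVP//B3LYP-D3(BJ)/def2-SVP in the gas phase.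

Now the two sides apart, each molecule relaxed on its own. I keep the same order of levels. I begin with a 1.8 kcal/mol reaction energy in electronic energy between the separate, relaxed molecules of the two sides at B3LYP-D3(BJ)/def2-SVP in the gas phase. The next single point brings a 4.0 kcal/mol reaction energy in electronic energy between the separate, relaxed molecules of the two sides at B3LYP-D3(BJ)/6-31G(d)//B3LYP-D3(BJ)/def2-SVP in the gas phase. After it I have a 2.0 kcal/mol reaction energy in electronic energy between the separate, relaxed molecules of the two sides at ωB97M-V/def2-TZVP//B3LYP-D3(BJ)/def2-SVP in the gas phase. The last entry is a 2.2 kcal/mol reaction energy in electronic energy between the separate, relaxed molecules of the two sides at ωB97X-D/def2-TZVP//B3LYP-D3(BJ)/def2-SVP in the gas phase.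

Back to the saddle point, for the shifts. I take them one at a time, in the same order, with the basis set change as the opening one. From B3LYP-D3(BJ)/def2-SVP to B3LYP-D3(BJ)/6-31G(d)//B3LYP-D3(BJ)/def2-SVP the barrier, counted from the reactant at its lowest located minimum, rises by 2.6 kcal/mol; both barriers are in electronic energy in the gas phase. I turn to the next functional. From B3LYP-D3(BJ)/def2-SVP to ωB97M-V/def2-TZVP//B3LYP-D3(BJ)/def2-SVP the barrier, counted from the reactant at its lowest located minimum, rises by 9.2 kcal/mol; both barriers are in electronic energy in the gas phase. One level remains. From B3LYP-D3(BJ)/def2-SVP to ωB97X-D/def2-TZVP//B3LYP-D3(BJ)/def2-SVP the barrier, counted from the reactant at its lowest located minimum, rises by 9.1 kcal/mol; both barriers are in electronic energy in the gas phase.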